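`c1cc[c:8]([O:5]/[CH:6]=[N:2]/c2ccco2)cc1>>c1cc[c:8]([N:2](c2ccco2)[CH:6]=[O:5])cc1`

`Fc1ccccc1/[N:2]=[CH:6]/[O:5][c:8]1ccccc1>>Fc1ccccc1[N:2]([CH:6]=[O:5])[c:8]1ccccc1`

As drawn, from left to right, either reaction is a Chapman rearrangement.

The 2-furyl member and the 2-fluorophenyl member share one reacting chain of atoms. In each reactant, a phenyl ring is attached through its carbon C8 to O5. O5 is joined to C6, a carbon that carries one hydrogen, and C6 is joined by a double bond to N2. Each reactant is therefore a phenyl formimidate. The bond changes are the same in both members: C8-N2 forms and C8-O5 breaks, so the phenyl ring passes from O5 to N2. In the same step, O5-C6 rises to a double bond and C6-N2 drops to a single bond.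

The one group that is changed stands directly on N2, an atom that gains a bond to C8. It stays attached to that atom from reactant to product. The 2-furyl group is a five-membered ring of four carbons and one oxygen. It is attached to N2 through the ring carbon next to that oxygen. The 2-fluorophenyl group is a benzene ring attached to N2 through one carbon, with fluorine on the neighbouring ring carbon. Each product is a formamide: N2 carries the phenyl ring, the varied group and C6, with O5 now a carbonyl oxygen on C6.

The zero of both barriers is the reactant at its lowest located minimum; which barrier is the lower is said only for gaps over 1.0 kcal/mol; every barrier below is an electronic energy in the gas phase; each structure is the one optimised at B3LYP-D3(BJ)/def2-SVP, whatever the level of its energy.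

At B3LYP-D3(BJ)/def2-SVP one finds a barrier of 47.7 kcal/mol for the 2-furyl member and of 43.1 kcal/mol for the 2-fluorophenyl member, a gap of 4.6 kcal/mol with the 2-fluorophenyl member as the lower.

At B3LYP-D3(BJ)/def2-TZVP the barrier is 46.0 kcal/mol for the 2-furyl member and 42.1 kcal/mol for the 2-fluorophenyl member, a gap of 3.9 kcal/mol with the 2-fluorophenyl member as the lower.

The 2-furyl member's barrier moves by -1.7 kcal/mol from B3LYP-D3(BJ)/def2-SVP to B3LYP-D3(BJ)/def2-TZVP, the 2-fluorophenyl member's by -1.0 kcal/mol; the 2-fluorophenyl member's barrier less the 2-furyl member's makes a gap of -4.6 kcal/mol before the change and of -3.9 kcal/mol after, a move of 0.7 kcal/mol.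

For the 178 pairs counted in this class, which 132 reactions make up, the same change of level moves a barrier by 0.6 kcal/mol in the median and a pair's gap by 0.3 kcal/mol, sizes without sign; eight of ten gaps move by 0.7 kcal/mol or less; counted over the 99 pairs whose gap is called at B3LYP-D3(BJ)/def2-SVP: the same order at B3LYP-D3(BJ)/def2-TZVP in 83, the other order in none, too close to call in 16; this pair is one of those counted.

Where a further pair of the class comes in, the gap at B3LYP-D3(BJ)/def2-TZVP is usually found within 0.7 kcal/mol of the gap at B3LYP-D3(BJ)/def2-SVP; the barriers themselves move at least twice as far: 0.6 kcal/mol in the median against 0.3 kcal/mol; these numbers leave aside how near either level comes to the truth.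

This pair's gap moves by 0.7 kcal/mol, within the 0.7 kcal/mol that eight of ten keep; and the order stands: the lower barrier is the 2-fluorophenyl member's at B3LYP-D3(BJ)/def2-SVP and at B3LYP-D3(BJ)/def2-TZVP.

How often such an estimate holds was counted on some computed cases of the class; for further cases it may hold less often.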